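I begin with what the forecaster could see. It had the drawn structures, the bonds that change, the level and the medium. It had no number from the calculation: no energy, no length, no charge. I read the same drawing now. The reaction is `C/[CH:8]=[C:2](/C)N.N[CH:4]=O>>C[C@@H:8]([C:4](N)=O)[C@H:2](C)N`. Partner A is `N[CH:4]=O`, which bears C4 and H4, and partner B is `C/[CH:8]=[C:2](/C)N`, which bears C2 and C8.

Partner B has a carbon-carbon double bond between C2 and C8. C2 carries a methyl group and the amino group. C8 carries a methyl group and one hydrogen. Partner A has a single carbon, C4, and it carries the oxygen, the nitrogen and H4. On the right of the arrow, the former H4 is bonded to C2 and C4 is bonded to C8. I write the changes down. C8-C4 forms. C2-H4 forms. C4-H4 breaks. C2-C8 drops to a single bond. The reacting atoms are C2, C8, C4 and H4, and they make a ring of four atoms in the transition state.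

Now the forecaster's reasoning. The forecaster pictured a concerted four-center addition of C4-H4 across the double bond. It thought the overlap in such an addition would be poor. It reasoned that the substituents would soften this somewhat. The amino group on C2 should push electron density onto C8. That should make C8 a good nucleophile toward C4. The forecaster thought the nitrogen on C4 would work the other way by making C4 less electrophilic. The forecaster concluded that the barrier would lie above anything catalysed. It should still lie below that of a nonpolar four-center addition. The forecaster expected carbon-carbon bond formation to lead. The hydrogen transfer should run roughly in step with it. It guessed that C4-H4 would be stretched appreciably. It guessed that the new C8-C4 bond would be on its way. It concluded that the bonds would be roughly half made and half broken. The transition state should then sit about midway along the path.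

I leave the drawing and take the climb. How high is it? Unless something else is named, an energy here is an electronic energy at ωB97M-V/def2-TZVP on geometries from B3LYP-D3(BJ)/def2-SVP in the gas phase, and a barrier is counted from the separated molecules. The barrier in electronic energy above the separated molecules in the gas phase, always with the saddle point and the minima on both sides as optimised at B3LYP-D3(BJ)/def2-SVP, comes to 47.8 kcal/mol at B3LYP-D3(BJ)/def2-SVP, 53.2 kcal/mol at M06-2X/def2-TZVP and 51.4 kcal/mol at ωB97M-V/def2-TZVP. The blind forecast of 52.0 kcal/mol for the barrier in electronic energy above the separated molecules at ωB97M-V/def2-TZVP//B3LYP-D3(BJ)/def2-SVP in the gas phase was 0.6 kcal/mol too high, which counts as a hit.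

What does bending each partner cost? The electronic distortion energy of partner A at B3LYP-D3(BJ)/def2-SVP in the gas phase, 60.8 kcal/mol, is larger than that of partner B, 30.5 kcal/mol. Set against that comes an electronic interaction energy of -43.6 kcal/mol between the two distorted partners at the transition state at B3LYP-D3(BJ)/def2-SVP in the gas phase.

Now the frontier orbitals. Partner B has the HOMO of partner B at -5.2 eV at B3LYP-D3(BJ)/def2-SVP. Partner A has the LUMO of partner A at 0.7 eV at B3LYP-D3(BJ)/def2-SVP. The gap from the HOMO of partner B to the LUMO of partner A at B3LYP-D3(BJ)/def2-SVP, 5.9 eV, is smaller than the gap from the HOMO of partner A to the LUMO of partner B at B3LYP-D3(BJ)/def2-SVP, 8.2 eV.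

I turn to the atoms. By bond order is meant the Wiberg bond order in the IAO basis, by charge the IAO charge, at B3LYP-D3(BJ)/def2-SVP. Partner B has given up 0.44 e of charge at the transition state. I pick out the migrating hydrogen. The calculation has 0.08 e on H4 at the reactant end of the path and -0.03 e on H4 at the transition state. Its destination comes next, with 0.10 e on C2 at the reactant end of the path and 0.25 e on C2 at the transition state.

Now the lengths. I take the breaking bond. It starts from C4-H4 measuring 1.12 Å at the reactant end of the path. The next figure is C4-H4 measuring 1.29 Å at the transition state. The forecast of 1.40 Å for C4-H4 was 0.11 Å too long.

Then the new carbon-carbon bond. It stands at C8-C4 measuring 1.57 Å. The forecast of 2.05 Å for C8-C4 was 0.48 Å too long. The path ends with C8-C4 measuring 1.53 Å at the product end of the path. For the other new bond, the optimised structure has C2-H4 measuring 1.79 Å at the transition state and then C2-H4 measuring 1.11 Å at the product end of the path.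

What moves in the mode that crosses the pass? The calculation finds a single imaginary frequency of 790i cm-1. Of the stretching of the three forming and breaking bonds in the imaginary mode, C2-H4 makes up 67%. Of the stretching of the three forming and breaking bonds in the imaginary mode, C8-C4 makes up 1%.

What about the sequence? Along the path C8-C4 changes before C4-H4, and along the path C4-H4 and C2-H4 change together.

How far have the bonds come? The optimised structure has C8-C4 with a bond order of 0.88 at the transition state, beside C4-H4 with a bond order of 0.61 and C2-H4 with a bond order of 0.21. C8-C4 stands at 93% of its change in bond order. C4-H4 stands at 31% of its change in bond order, and C2-H4 stands at 22% of its change in bond order. The hydrogen transfer lags further behind carbon-carbon bond formation than the forecaster guessed. The three forming and breaking bonds have made 49% of their change in bond order on average. The blind forecast that the transition state would be central holds: the transition state is central.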